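`CCC(=O)[C@@H:9]([CH:8]=[CH2:5])[O:7][C:1]#[N:6]`

Exam question: N6-C5 has to be made and O7-C9 has to be broken in `CCC(=O)[C@@H:9]([CH:8]=[CH2:5])[O:7][C:1]#[N:6]>>CCC(=O)/[CH:9]=[CH:8]/[CH2:5][N:6]=[C:1]=[O:7]`; what does this step change at each labelled atom, and what barrier does the calculation give for it?

As drawn, from left to right, this step is a [3,3]-sigmatropic rearrangement of an allylic cyanate or thiocyanate to an isocyanate or isothiocyanate.

Answer: the reactant is a ketone with an ethyl group on one side of its carbonyl carbon and the stereocentre C9 on the other. C9 carries one hydrogen, the oxygen O7 and the vinyl group made up of C8 and C5. In that vinyl group, C8 bears one hydrogen and C5 is the methylene end. O7 is bonded to C9 and to C1, and C1 and N6 make up the cyano group on O7, joined by a triple bond. N6 is the open end of this cyano group.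

The new bond joins the two ends: N6-C5 forms, with N6 as the nitrogen end and C5 as the methylene end. O7-C9 breaks, which leaves O7 bonded to C1 alone. Four further bonds change their order as drawn. C1-O7 rises to a double bond, and N6-C1 drops from a triple to a double bond. C8-C5 drops to a single bond, and C9-C8 rises to a double bond. At the saddle point the reacting atoms C1, N6, C5, C8, C9 and O7 form a ring of six atoms, and the ketone carbonyl group is s-cis to the forming C9-C8 double bond. The ethyl group and the carbonyl group take no part in the bonds that change.

What is new in the product is an isocyanate group on the methylene C5 and a double bond drawn trans next to the carbonyl group. C9 now bears the carbonyl carbon, one hydrogen and C8, and it is a stereocentre no longer.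

Barriers from the reactant at its lowest located minimum, in electronic energy, in the gas phase, on geometries optimised at B3LYP-D3(BJ)/def2-SVP. This step's barrier is 13.3 kcal/mol at B3LYP/def2-SVP and 12.3 kcal/mol at B3LYP-D3(BJ)/def2-SVP: it moves by -1.0 kcal/mol. Of its class 165 steps are computed alike: for them that move has a median of -1.8 kcal/mol, and eight of ten lie between -2.7 kcal/mol and -0.8 kcal/mol: this step lies inside that span. The barrier at B3LYP/def2-SVP with the class's median added came within 1.0 kcal/mol of the barrier at B3LYP-D3(BJ)/def2-SVP in eight of ten or more of these steps: allow for as much on a next step of the class. Held against this step: the sum, 11.5 kcal/mol, lies 0.8 kcal/mol from the barrier at B3LYP-D3(BJ)/def2-SVP, 12.3 kcal/mol: inside the allowance.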